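`N/[C:3](=[NH+:7]/[CH3:8])[C@@H:9](O)[O-:6]`

Five atoms make up the ring in which this rearrangement takes place: the methyl carbon C8, the nitrogen N7 that carries it, the amidinium carbon C3, the neighbouring carbon C9, and the oxygen O6 on C9. In the reactant `N/[C:3](=[NH+:7]/[CH3:8])[C@@H:9](O)[O-:6]` the methyl group sits on a formally positive N7, while O6 bears the formal negative charge; C9 also carries a hydroxyl group and C3 an amino group, and neither of these takes part in the drawn changes. In the product `[H]/[N:7]=[C:3](/N)[CH:9](O)[O:6][CH3:8]` the methyl group is bound to oxygen and both formal charges are gone. Read as drawn, the event is a methyl transfer within one molecule: C8-O6 forms and C8-N7 breaks. The remaining ring atoms, C3 and C9, keep their drawn partners.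

Three questions are open. How high is the barrier for passing a methyl group across a ring of this size? Where along the path does the transition state lie? And how do the two bonds at C8 stand relative to each other at that point?

Two conventions are needed for what comes next. On the energies, barriers are counted from the minimum at the reactant end of the path; unless something else is named they are given in electronic energy, in the gas phase, at B3LYP-D3(BJ)/def2-SVP. On the bonds, bond orders are Wiberg bond orders in the IAO basis.

The place to begin is the reactant end of the path, and the thing to look at there is the methyl carbon, with its distance to the nitrogen it leaves and to the oxygen it is to reach: at 2% of the stretch of the path in which the bonds change the electronic energy at B3LYP-D3(BJ)/def2-SVP in the gas phase is 42.9 kcal/mol above the minimum at the reactant end of the path, with C8-O6 at 2.45 Å (bond order 0.03), C8-N7 at 1.69 Å (0.87).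

The next matter is the top of the profile. As for its position, the transition state lies at 39% of the stretch of the path in which the bonds change, and judged by how far the bond changes have come, the transition state is central. The height at this point is a barrier of 66.8 kcal/mol in electronic energy above the minimum at the reactant end of the path at B3LYP-D3(BJ)/def2-SVP in the gas phase. A single-point treatment on the same geometry yields a barrier of 68.1 kcal/mol in electronic energy above the minimum at the reactant end of the path at ωB97M-V/def2-TZVP//B3LYP-D3(BJ)/def2-SVP in the gas phase.

What of the two bonds at C8 at the saddle point? In the computed structure, at the transition state, C8-N7 is further along than C8-O6. The progress of each bond can also be located separately on the path: C8-N7 is half changed at 34% of the stretch of the path in which the bonds change, and C8-O6 is half changed at 50% of that stretch. On the question of any intermediate halt along the way, the path has a single stage.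

What remains is the product end, where the same two distances from C8 are again the quantities to inspect, now with the methyl group on the oxygen side of the ring: at 98% of the stretch of the path in which the bonds change the electronic energy at B3LYP-D3(BJ)/def2-SVP in the gas phase is 18.1 kcal/mol above the minimum at the reactant end of the path, with C8-O6 at 1.63 Å (bond order 0.88), C8-N7 at 2.62 Å (0.02).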